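The ring of atoms in which the bonds change belongs to the saddle point of `C=[C:3](C)/[C:4](N)=[C:9](/N)[NH:1]N>>C=[C:3](C)[NH:1]N.N[C:4]#[C:9]N` and holds four atoms: N1, C3, C4 and C9. A carbon-nitrogen bond forms, a carbon-carbon bond breaks, a carbon-nitrogen bond breaks and a carbon-carbon double bond becomes a triple bond: this pattern the step shares with the other members of its class, steps that start from one molecule, all from a public data set, all recomputed at one level. Of a structure only the changing bonds, and which of them have an atom in common, decide on membership; 10 non-hydrogen atoms is the largest member's size.

What is the starting molecule? It is a single open chain with two carbon-carbon double bonds, one from C3 to a methylene end and one between C4 and C9, joined through C4-C3. C3 also bears a methyl group. C4 and C9 each bear an amino group. C9 is also bonded to N1, which bears one hydrogen and a terminal amino group.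

Which bonds change between these atoms? N1-C9 breaks and C4-C3 breaks. N1-C3 forms. In the same step, C9-C4 becomes a triple bond.

What stands at the end of the step? Two molecules. The new bond N1-C3 stands in one of them, where C3 bears the methylene end, the methyl group and N1. The other holds the new triple bond C4-C9, with an amino group on C4 and on C9.

The two barriers are taken from the minimum at the reactant end of the path; one level serves throughout, B3LYP-D3(BJ)/def2-SVP in the gas phase, for geometries and harmonic frequencies too; in this class one molecule passes through the saddle point. A barrier with zero-point energy is the electronic barrier plus the change in the energy that vibrations retain at absolute zero. This step's barrier goes from 83.3 kcal/mol in electronic energy to 80.2 kcal/mol with zero-point energy: by -3.1 kcal/mol. Over 50 counted steps of the class: a median correction of -2.8 kcal/mol, -3.8 kcal/mol to -2.2 kcal/mol for four in five; this step's correction lies inside that range. A margin of 1.0 kcal/mol around the electronic barrier less 2.8 kcal/mol took in at least four in five of these steps: keep it for a further step. On this step the rule predicts 80.5 kcal/mol, the calculation finds 80.2 kcal/mol, 0.3 kcal/mol away, inside the margin.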